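I start with what the forecaster had in front of it. It had the structures, the bonds that change, the level and the medium. It had no number from the calculation. I read the same drawing now: `c1c(ccc(c1)Cl)NS(=O)(c1ccc(cc1)-n1[c:4](c(c(n1)C)Br)[Cl:6])=O.[NH:2]1CCCC1>>S(=O)(=O)(c1ccc(cc1)-n1[c:4](c(c(C)n1)Br)[NH+:2]1CCCC1)Nc1ccc(Cl)cc1.[Cl-:6]`. The step is an attack by a neutral amine at a heteroaryl carbon that bears chlorine.

The left partner, the substrate, has a five-membered ring with two adjacent nitrogens. C4 sits in that ring and carries Cl6. On one side of C4 stands a carbon with bromine. On the other side stands a ring nitrogen with an aryl ring, and that aryl ring bears a sulfonamide group in the para position. The other partner, the pyrrolidine, brings N2, which bears one hydrogen. C4-N2 forms. C4-Cl6 breaks. In the product N2 bears a positive formal charge and Cl6 is chloride.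

Now the forecaster's reasoning, step by step. The forecaster judged the ring to be a poor acceptor. It reasoned that no group on the ring would offer the strong sink of a nitro group. The forecaster argued that the main cost would be charge separation in the gas phase. It expected a neutral pair to become an ammonium and a chloride. It thought that electrostatic attraction would be the main thing to offset this. The forecaster concluded that these costs would set the barrier.

Then the geometry of the transition state. The forecaster pictured C4-N2 as largely formed there. It reasoned that the nitrogen would have to push electron density into the ring before chloride could leave. It expected C4-Cl6 to be clearly stretched.

I turn to the numbers. Both energies and geometries were taken from a neural network potential, OrbMol v2. For everything below, the scale is gas-phase free energy (low modes after Grimme, 298 K, 1 atm), from the complex of both partners.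

I take the height of the step. The calculation yields a barrier that comes to 28.8 kcal/mol. The blind forecast of 38.0 kcal/mol for the barrier ended up 9.2 kcal/mol too high. The balance of the step is a -6.6 kcal/mol reaction energy between the minima at either end, where the products stay together as an ion pair. A single conformer and arrangement of the partners was followed, and a lower one may exist.

Next I look at the two bonds. GFN2-xTB provided the Wiberg bond orders and the charges.

I take the new bond now. The computed saddle point has C4-N2 of length 1.75 Å at the saddle point. The guess of 1.66 Å for C4-N2 ended up 0.09 Å too short. The same structure carries a C4-N2 bond order of 0.55. For comparison I note a C4-N2 separation of 1.44 Å in the path's last minimum.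

I finish with the chlorine side. The reactant has C4-Cl6 of length 1.70 Å at the start of the path. The saddle point carries a C4-Cl6 bond order of 0.84 in the transition state. Its geometry has C4-Cl6 at 1.85 Å in the transition state. The forecast of 2.35 Å for C4-Cl6 proved 0.50 Å too long. The potential imitates ωB97M-V/def2-TZVPD. One shift fitted to DFT on related steps lowered the energy of the saddle point by three tenths of a kcal/mol.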